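`C[O:6][C:8][CH2:7]c1cccc(C(F)(F)F)c1`

The bond H7-C8 has to be made and the bond H7-C7 has to be broken in the reaction `C[O:6][C:8][CH2:7]c1cccc(C(F)(F)F)c1>>C[O:6]/[CH:8]=[CH:7]/c1cccc(C(F)(F)F)c1`. As drawn, from left to right, this step is a 1,2-shift of hydrogen in a singlet carbene. Reading the left side, C8 is the carbene carbon: it has two neighbours, O6 of the methoxy group and C7, and it carries no hydrogen. C7 carries H7, a second hydrogen and a benzene ring, and that ring bears a trifluoromethyl group in the meta position. Reading the right side, C8 has three neighbours, O6, C7 and the former H7, while C7 keeps the ring and one hydrogen. Both sides are neutral and hold the same atoms, so the two species are isomers. H7 is the one atom that changes its partner: it leaves C7 and arrives on the adjacent C8. C7-C8 rises to a double bond. The methoxy group stays on C8 on both sides, and the ring and the trifluoromethyl group appear alike on both sides. In the drawing, the bonds that change lie among H7, C7 and C8. What the drawing leaves open is the energy of this passage and the state of the two bonds to H7 along it.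

For the energies, unless something else is named, an energy here is an electronic energy at B3LYP-D3(BJ)/def2-SVP in the gas phase, and a barrier is counted from the minimum at the reactant end of the path. For the bonds, by bond order is meant the Wiberg bond order in the IAO basis, by charge the IAO charge. The path runs in one stage. The bonds to look at on the path are H7-C8 and H7-C7: 3% into the stretch of the path in which the bonds change, the electronic energy at B3LYP-D3(BJ)/def2-SVP in the gas phase stands at 3.6 kcal/mol above the minimum at the reactant end of the path; H7-C8 is 1.88 Å long (bond order 0.06), H7-C7 is 1.13 Å long (0.85). Where does the transition state lie? The transition state lies at 57% of the stretch of the path in which the bonds change. The atom to look at there is again H7: 57% into the stretch of the path in which the bonds change, the electronic energy at B3LYP-D3(BJ)/def2-SVP in the gas phase stands at 18.7 kcal/mol above the minimum at the reactant end of the path; H7-C8 is 1.32 Å long (bond order 0.45), H7-C7 is 1.33 Å long (0.45). The point at 57% of that stretch is not the path's end: its energy stands 73.9 kcal/mol above the minimum at the product end of the path. The step comes with a -55.2 kcal/mol reaction energy in electronic energy between the minima at the two ends of the path at B3LYP-D3(BJ)/def2-SVP in the gas phase. How high is the barrier that H7 has to cross on its way from C7 to C8? The calculation gives a barrier in electronic energy above the minimum at the reactant end of the path at B3LYP-D3(BJ)/def2-SVP in the gas phase that comes to 18.7 kcal/mol. Beside it stands a barrier in electronic energy above the minimum at the reactant end of the path at ωB97M-V/def2-TZVP//B3LYP-D3(BJ)/def2-SVP in the gas phase that comes to 20.7 kcal/mol. How far have the forming and breaking bonds changed at the transition state? The two forming and breaking bonds have made 49% of their change in bond order at the transition state, on average: by that measure (under 40% early, over 60% late) it is central; where it lies on the way, in per cent of the stretch, is another measure.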